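Two bonds have to be made in `c1csc([C:5]#[N+:2][O-:4])c1.C1[CH:7]=[CH:1]1>>c1csc([C:5]2=[N:2][O:4][C@@H:1]3C[C@H:7]23)c1`: C5-C7 and O4-C1. In the same step, C7-C1 drops to a single bond and C5-N2, drawn triple, drops to a double bond. O4 and N2 stay joined, and their formal charges disappear. C5, N2, O4, C1 and C7 end up in a five-membered ring, fused to the three-membered ring that the alkene brings along, while the thiophene ring stays on C5. The step drawn here, read from left to right, is a 1,3-dipolar cycloaddition of a nitrile oxide to an alkene. How high is the saddle point between these two ends? Is that height one number, or several, once the kind of energy, the level and the medium are varied?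

Any height needs a convention: unless something else is named, barriers are counted from the separated molecules and given in electronic energy, in the gas phase, at ωB97M-V/def2-TZVP//B3LYP-D3(BJ)/def2-SVP. The saddle point then presents a barrier of 9.3 kcal/mol above the separated molecules, in electronic energy at ωB97M-V/def2-TZVP//B3LYP-D3(BJ)/def2-SVP in the gas phase. Bare electronic energy is the starting rung of a ladder of kinds of energy. Zero-point energy comes next, and the calculation gives a barrier of 10.1 kcal/mol above the separated molecules, in electronic energy with zero-point energy at ωB97M-V/def2-TZVP//B3LYP-D3(BJ)/def2-SVP in the gas phase. The enthalpy of activation is the enthalpy of the saddle point minus that of the separated reactants, that is, the electronic difference corrected for zero-point and thermal energy at constant pressure. On this scale the step has a barrier of 9.6 kcal/mol above the separated molecules, in enthalpy at ωB97M-V/def2-TZVP//B3LYP-D3(BJ)/def2-SVP in the gas phase. Free energy is the next rung, and the harmonic treatment places the step at a barrier of 21.5 kcal/mol above the separated molecules, in free energy (harmonic, 1 atm) at ωB97M-V/def2-TZVP//B3LYP-D3(BJ)/def2-SVP in the gas phase. A separate treatment of the low modes brings a barrier of 22.0 kcal/mol above the separated molecules, in free energy (low modes after Grimme, 1 atm) at ωB97M-V/def2-TZVP//B3LYP-D3(BJ)/def2-SVP in the gas phase. The standard state is the last choice on this ladder. With a molar standard, the harmonic treatment yields a barrier of 19.6 kcal/mol above the separated molecules, in free energy (harmonic, 1 M) at ωB97M-V/def2-TZVP//B3LYP-D3(BJ)/def2-SVP in the gas phase. The low-mode treatment, on the same standard, yields a barrier of 20.1 kcal/mol above the separated molecules, in free energy (low modes after Grimme, 1 M) at ωB97M-V/def2-TZVP//B3LYP-D3(BJ)/def2-SVP in the gas phase.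

The level of theory is the next thing to vary. Keeping the structures of the saddle point and of the minima on both sides as B3LYP-D3(BJ)/def2-SVP gave them, the barrier in electronic energy above the separated molecules in the gas phase is 5.7 kcal/mol at B3LYP-D3(BJ)/def2-SVP, 11.8 kcal/mol at M06-2X/def2-TZVP, 9.1 kcal/mol at ωB97X-D/def2-SVP, 11.2 kcal/mol at ωB97X-D/def2-TZVP and 9.3 kcal/mol at ωB97M-V/def2-TZVP. Against the level of the geometries, from B3LYP-D3(BJ)/def2-SVP to M06-2X/def2-TZVP//B3LYP-D3(BJ)/def2-SVP the barrier, counted from the separated molecules, rises by 6.1 kcal/mol; both barriers are in electronic energy in the gas phase.

The medium comes at the end of the comparison. In the first solvent, the barrier, counted from the separated molecules, rises by 1.1 kcal/mol on the way from the gas phase into a conductor-like polarizable continuum model of acetonitrile, at B3LYP-D3(BJ)/def2-SVP, in electronic energy. In the second solvent, the barrier, counted from the separated molecules, moves by 0.6 kcal/mol on the way from the gas phase into a conductor-like polarizable continuum model of toluene, at B3LYP-D3(BJ)/def2-SVP, in electronic energy: the two values count as about the same.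

What remains is where the step leads. The step has a reaction energy of -64.6 kcal/mol between the minima at the two ends of the path, in electronic energy at B3LYP-D3(BJ)/def2-SVP in the gas phase. The path has a reaction energy of -73.0 kcal/mol between the minima at the two ends of the path, in electronic energy at ωB97M-V/def2-TZVP//B3LYP-D3(BJ)/def2-SVP in the gas phase.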